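Which bonds have to be made and broken in `CO[CH:2]=[C:9]=O.CC(C)[CH:6]=[C:1]=O>>CO[C@H:2]1[C:9](=O)[C@H:6](C(C)C)[C:1]1=O`? As drawn, from left to right, this step is a [2+2] cycloaddition of two ketenes to a cyclobutane-1,3-dione. You make two new bonds: C2-C1 forms, and C9-C6 forms. And what do you give up for them? C2-C9 drops to a single bond, and C6-C1 drops to a single bond.

Now look at what each molecule brings. The molecule holding C2 and C9 is a ketene with a methoxy group on C2, attached through its oxygen, and one hydrogen on that same carbon. C9 is its ketene carbon, double-bonded to oxygen. The molecule holding C6 and C1 is a ketene with an isopropyl group and one hydrogen on C6, and C1 is its ketene carbon. What do you get on the right? You get a four-membered ring of C2, C9, C6 and C1, with a carbonyl group at C9 and another at C1. The methoxy-bearing C2 and the isopropyl-bearing C6 stand diagonally across that ring, and the product is drawn with both as stereocentres.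

The structures are the gas-phase ones throughout, and a solvent model is laid on them in single-point calculations; every barrier here is an electronic energy at B3LYP-D3(BJ)/def2-SVP; as its zero a barrier has the separated molecules. For this step a barrier of 12.2 kcal/mol in the gas phase stands beside one of 8.7 kcal/mol in a conductor-like polarizable continuum model of acetonitrile, and the shift is -3.5 kcal/mol. Among the steps counted for the class, 45 in all, the median of the shifts is -4.7 kcal/mol, and -6.5 kcal/mol to -3.3 kcal/mol is the span of eight in ten; this step does not belong to those counted and lies within that span. As for a further step of this class, take 4.7 kcal/mol off the value in the gas phase, and the result estimates that step's barrier in the conductor-like model of acetonitrile, in most cases within 1.8 kcal/mol, the farthest that the span runs from its median; that margin is on the change of medium alone. Carried out on this step, the rule gives 12.2 kcal/mol less 4.7 kcal/mol, that is 7.5 kcal/mol, beside 8.7 kcal/mol computed in the conductor-like model of acetonitrile, so that 1.2 kcal/mol lies between the two, inside the margin; with nothing taken off the gap would be 3.5 kcal/mol.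

How often such an estimate holds was counted on some computed cases of the class; for further cases it may hold less often.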